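`COC(=O)[N:9]=[N+:3]=[N-:2].FC(F)(F)C[C:4]#[CH:5]>>COC(=O)[n:9]1[n:3][n:2][cH:5][c:4]1CC(F)(F)F`

`COC(=O)[N:9]=[N+:3]=[N-:2].FC(F)C[C:4]#[CH:5]>>COC(=O)[n:9]1[n:3][n:2][cH:5][c:4]1CC(F)F`

The two reactions drawn here belong to one class: read from left to right, each is a 1,3-dipolar cycloaddition of an azide to an alkyne.

Same in both reactions: the azide, a chain of three nitrogens, N9, N3 and N2, with a methoxycarbonyl group on N9 and N2 as the terminal nitrogen. Also the same: the reacting end of the alkyne. C5 is the terminal alkyne carbon and carries a hydrogen; C4 is the internal alkyne carbon and carries a methylene group. In both members two bonds form, N9-C4 and N2-C5, and no bond breaks as drawn. The nitrogen chain stays connected, and C4 stays bonded to C5.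

The one group that is changed caps the side chain of the alkyne: the trifluoromethyl member has a trifluoromethyl group there, the difluoromethyl member a difluoromethyl group, with a hydrogen in place of one fluorine. This group is attached to the methylene carbon, and the methylene carbon is attached to C4, which puts the changed group one carbon away from C4.

Each product is a five-membered triazole ring with three adjacent nitrogens and two adjacent carbons. The methoxycarbonyl group stays on N9, the neighbouring ring carbon C4 bears the methylene carbon with the changed group, and C5 keeps its hydrogen.

A gap is called only where it is larger than 1.0 kcal/mol; the numbers compared are barriers at B3LYP-D3(BJ)/def2-SVP in the gas phase; each structure is optimised at B3LYP-D3(BJ)/def2-SVP, and the harmonic frequencies are computed on it at the same level; the two barriers have one kind of zero: the separated molecules; the zero-point-corrected energy is the electronic energy plus the zero-point energy of the harmonic vibrations.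

The barriers in electronic energy are 12.7 kcal/mol for the trifluoromethyl member and 11.5 kcal/mol for the difluoromethyl member; between the two lies a gap of 1.2 kcal/mol, the difluoromethyl member being the lower.

The trifluoromethyl member comes to a barrier of 13.3 kcal/mol in the zero-point-corrected energy, the difluoromethyl member to one of 12.0 kcal/mol, a gap of 1.3 kcal/mol with the difluoromethyl member as the lower.

With the change of the kind of energy the trifluoromethyl member's barrier moves by +0.6 kcal/mol and the difluoromethyl member's by +0.5 kcal/mol; the difluoromethyl member's barrier less the trifluoromethyl member's makes a gap of -1.2 kcal/mol before the change and of -1.3 kcal/mol after, a move of 0.1 kcal/mol.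

Over 420 counted pairs, made of 327 reactions of this class, a single barrier moves by a median of 0.7 kcal/mol, the gap of a pair by a median of 0.1 kcal/mol, signs left aside; eight of ten gaps keep within 0.2 kcal/mol; counted over the 226 pairs whose gap is called in electronic energy: the same order in the zero-point-corrected energy in 208, the other order in none, too close to call in 18; the count holds this pair too.

With a further pair of the class in view, the gap in the zero-point-corrected energy is usually found within 0.2 kcal/mol of the gap in electronic energy; the barriers themselves move at least twice as far: 0.7 kcal/mol in the median against 0.1 kcal/mol; none of these numbers says how accurate the harmonic treatment is.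

With 0.1 kcal/mol, the move of this pair's gap lies within the 0.2 kcal/mol that eight of ten keep; the order of the two holds, with the difluoromethyl member the lower in electronic energy as in the zero-point-corrected energy.

How often such an estimate holds was counted on some computed cases of the class; for further cases it may hold less often.

With the geometries unchanged, a better level, ωB97M-V/def2-TZVP, gives electronic barriers of 20.3 kcal/mol for the trifluoromethyl member and 18.9 kcal/mol for the difluoromethyl member.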